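Which bonds have to be made and broken in `N#CC[C:5](CC#N)=[C:7]=O.C[C:2]#[CH:9]>>C[C:2]1=[CH:9][C:5](CC#N)(CC#N)[C:7]1=O`, between which labelled atoms, and what sits at those atoms? The step drawn here, read from left to right, is a [2+2] cycloaddition of a ketene with an alkyne to a cyclobutenone.

Two bonds form, C5-C9 and C7-C2, and none breaks. C5-C7, a double bond in the ketene `N#CC[C:5](=[C:7]=O)CC#N`, drops to a single bond. C2-C9, the triple bond of propyne `[CH:9]#[C:2]C`, is a double bond in the product `C[C:2]1=[CH:9][C:5](CC#N)(CC#N)[C:7]1=O`. In the ketene, C7 has two neighbours, C5 and the oxygen, with a double bond to each. C5 carries two cyanomethyl groups and no hydrogen. The two ends of the alkyne differ: C2 bears a methyl group and C9 bears one hydrogen. The hydrogen-bearing carbon C9 bonds to C5, and the methyl-bearing carbon C2 bonds to C7. In the product, the carbons C5, C7, C2 and C9 make up a four-membered ring. C7 is its carbonyl carbon, with the oxygen outside the ring. C5 has four carbon neighbours: C7, C9 and the methylene carbons of the two cyanomethyl groups.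

Every barrier here is an electronic energy at B3LYP-D3(BJ)/def2-SVP; every structure stays as optimised in the gas phase; a solvent model changes the energy alone; barriers are heights above the separated molecules. For this step the calculation gives a barrier of 18.7 kcal/mol in the gas phase and of 18.6 kcal/mol in a conductor-like polarizable continuum model of toluene; that makes a shift of -0.1 kcal/mol. Taking the 102 counted steps of the class together, the median shift of the barrier is -0.9 kcal/mol; eight of ten lie between -1.5 kcal/mol and -0.2 kcal/mol; this step belongs to those counted and lies above that span. Where a further step of this class comes in, the class's rule gives that step's barrier in the conductor-like model of toluene as the one in the gas phase less 0.9 kcal/mol; the margin on that is 0.7 kcal/mol, the span's greatest distance from the median; the margin speaks of the shift alone and leaves open whether the continuum model is right; at 0.7 kcal/mol the margin is over half of the median's 0.9 kcal/mol: the rule says which way the barrier shifts rather than how far. Carried out on this step, the rule gives 18.7 kcal/mol less 0.9 kcal/mol, that is 17.8 kcal/mol, while the conductor-like model of toluene gives 18.6 kcal/mol, and that leaves 0.8 kcal/mol, outside the margin; had nothing been taken off, only 0.1 kcal/mol would lie between the two: this step is served better without the rule.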